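The forecaster saw the structures, the bonds that change, the level and the medium. It saw no number of the calculation. I begin where it began, with the drawing. The reaction as drawn is `[nH]1c(c2cc(-c3c[nH]nc3)ccc2nc1[C@H]([NH2+:2][C@@](SCC)([O-:3])C)c1ccc(Cl)cc1)=O.c1c[c:9](=[O:10])[nH:7]cc1>>c1[nH]ncc1-c1ccc2nc([C@@H](c3ccc(cc3)Cl)[NH:2][C@@](SCC)([OH:3])C)[nH]c(=O)c2c1.c1[c:9]([n:7]ccc1)[OH:10]`. The step is a proton relay via 2-pyridone that turns a zwitterionic tetrahedral adduct into the neutral one.

I read the left side. N2 and O3 are bonded to one carbon, which also bears a methyl group and an ethylthio group. N2 carries H2 and a positive formal charge. O3 carries a negative formal charge. In the pyridone, H7 sits on N7, and O10 is double-bonded to C9. On the right side, both formal charges are gone. H7 and H2 each change partners. O3-H7 forms and H2-O10 forms. N2-H2 breaks and N7-H7 breaks. That makes two bonds formed and two broken.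

Now the forecaster's reasoning. The forecaster reasoned that the charged adduct should be very high in energy in the gas phase. It reasoned that O3 should be a far stronger base than N7. It expected the barrier to be mostly the cost of shifting H7 across a short gap between nitrogen and oxygen. The forecaster argued that an exothermic step would point to an early saddle point. It reasoned that the short gap would put H7 near the middle all the same. It expected N7-H7 to be clearly stretched at the saddle point. It expected O3-H7 to be only a little longer than N7-H7.

Now the calculation. The neural network potential OrbMol v2 supplied the geometries and energies. The scale is gas-phase electronic energy, from the minimum on the reactant side; at the reactant end the molecules lie together as one complex.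

I take the energy of the step. The computation returns a reaction energy that comes to -6.6 kcal/mol between the path's two minima, the products lying together as one complex. Then the height. The step needs a 5.6 kcal/mol barrier. The blind forecast of 2.5 kcal/mol for the barrier came out 3.1 kcal/mol too low. One conformer and arrangement of the partners was followed, and a lower one may exist.

On to the bonds. GFN2-xTB supplied the Wiberg bond orders. I set the outer pictures side by side. The reactant has N2-H2 at 1.05 Å at the reactant end and N7-H7 at 1.04 Å at the reactant end of the path. The product has H2-O10 measuring 0.99 Å at the path's product end and O3-H7 at 0.99 Å at the product end of the path.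

Now the saddle point, and I begin with H2. The computed structure shows N2-H2 at 1.30 Å at the transition state and H2-O10 at 1.20 Å at the transition state. Its bonding there comes as N2-H2 with a bond order of 0.43 and H2-O10 with a bond order of 0.44. O10 is the oxygen that takes H2, and it is bonded to C9. I note O10-C9 with a bond order of 1.34.

Now H7. Seen from the pyridone, the structure has N7-H7 of length 1.11 Å at the saddle point. The forecast of 1.20 Å for N7-H7 ended up 0.09 Å too long. I write down N7-H7 with a bond order of 0.67. Set against the other breaking bond, N2-H2 at the transition state, 1.30 Å, is longer than N7-H7, 1.11 Å.

Then O3. I find O3-H7 with a bond order of 0.22 at the transition state. The geometry has an O3-H7 distance of 1.46 Å at the saddle. The forecast of 1.32 Å for O3-H7 proved 0.14 Å too short. The potential imitates ωB97M-V/def2-TZVPD. The energy of the saddle point was lowered by three tenths of a kcal/mol, to agree with DFT on similar steps. Zero-point energy is left out of the electronic energies, and a hydrogen moves in this step. The drawing leaves out a hydrogen bond from a hydrogen on nitrogen of the substrate to O3, present at the start and at the transition state.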